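Which bonds have to change across `COC[N+:7](=[CH2:2])[C-:6](C(C)=O)[C:8](C)=[O:5]>>COC[N:7]1[CH2:2][O:5][C:8](C)=[C:6]1C(C)=O`?

The step drawn here, read from left to right, is a ring closure of an acyl azomethine ylide to a 4-oxazoline. Let us take it atom by atom. The bond to make is C2-O5, between the methylene carbon C2 and the carbonyl oxygen O5 of one acetyl group. No bond has to be broken outright; the remaining changes are changes of bond order. N7-C2 drops to a single bond, and C8-O5 drops to a single bond. C6-C8 rises to a double bond.

Now look at what sits at these atoms. The ylide `[CH2:2]=[N+:7](COC)[C-:6](C(C)=O)[C:8](C)=[O:5]` has no ring, and in it N7 bears the formal positive charge and C6 the formal negative charge. N7 is joined to C2 and C6 and carries a methoxymethyl group. C6 holds two acetyl groups, and C8 is the carbonyl carbon of one of them, with a methyl group on it. The product `COC[N:7]1[CH2:2][O:5][C:8](C)=[C:6]1C(C)=O` has no formal charges, and its five-membered ring runs through N7, C2, O5, C8 and C6.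

One level serves throughout, B3LYP-D3(BJ)/def2-SVP, and the energies are electronic; a solvent model enters by single points alone, on the geometries optimised in the gas phase; a barrier is counted from the reactant at its lowest located minimum. From a conductor-like polarizable continuum model of acetonitrile to the SMD (solvation model based on density) continuum model of acetonitrile this step's barrier goes from 3.2 kcal/mol to 3.0 kcal/mol; that makes a shift of -0.2 kcal/mol. Among the steps counted for the class, 43 in all, a median shift of -0.5 kcal/mol is found, and a span of -0.7 kcal/mol to -0.4 kcal/mol for eight of ten; this step belongs to those counted and lies above that span. Should a further step of the class come up, the class's rule gives that step's barrier in the SMD model of acetonitrile as the one in the conductor-like model of acetonitrile less 0.5 kcal/mol, plus or minus 0.2 kcal/mol, the span's greatest distance from the median; such a margin leaves each model's own error aside. On the present step 3.2 kcal/mol less 0.5 kcal/mol comes out at 2.7 kcal/mol, and the calculation in the SMD model of acetonitrile has 3.0 kcal/mol; the gap, 0.3 kcal/mol, lies outside the margin; without the 0.5 kcal/mol of the rule the gap is 0.2 kcal/mol, the smaller of the two: here the 0.5 kcal/mol takes the estimate further off.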